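The reactant `C[c:2]1o[c:1](O)[cH:9][c:7]1C` is a five-membered ring of four carbons and one oxygen. C1 and C2 are the two carbons joined to the ring oxygen. C1 bears a hydroxyl group, C2 a methyl group. C7, next to C2, bears the second methyl group, and C9, between C7 and C1, bears only a hydrogen.

In the product `C[C@@:2]12O[C@:1]1(O)[CH:9]=[C:7]2C` C1 and C2 are bonded to each other across the ring. With the oxygen that already joins them they make a three-membered ring, fused to a four-membered ring of C1, C2, C7 and C9. The whole change is `C[c:2]1o[c:1](O)[cH:9][c:7]1C>>C[C@@:2]12O[C@:1]1(O)[CH:9]=[C:7]2C`.

One bond is new as drawn: C1-C2 forms. The double bonds move as well. C1-C9 drops to a single bond, C2-C7 drops to a single bond, and C7-C9 rises to a double bond. At the saddle point C1 and C2 make a ring of three atoms with the ring oxygen, a spectator, while the bonds that change make the four-membered ring of C1, C2, C7 and C9.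

Several things are open. How long is C1-C2 near the start of the stretch in which the bonds change, and what does the molecule cost in energy there? Where on that stretch does the transition state lie? How high is the barrier? Does the path pause anywhere on its way? And where do length and energy stand near the product end?

Two conventions come before any number. For the energies, what follows is electronic energy at B3LYP-D3(BJ)/def2-SVP in the gas phase wherever nothing else is named, with each barrier counted from the minimum at the reactant end of the path. For the bonds, bond orders are Wiberg bond orders in the IAO basis.

The place to look is the gap between the two carbons that flank the ring oxygen. According to the calculation, 8% into the stretch of the path in which the bonds change, the electronic energy at B3LYP-D3(BJ)/def2-SVP in the gas phase stands at 89.2 kcal/mol above the minimum at the reactant end of the path; C1-C2 is 1.98 Å long (bond order 0.18).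

The next thing to find is the top of the path. The calculation places it as follows: the transition state lies at 34% of the stretch of the path in which the bonds change. In terms of the bonds, judged by how far the bond changes have come, the transition state is early.

How high is that top? The calculation gives a barrier of 91.3 kcal/mol in electronic energy above the minimum at the reactant end of the path at B3LYP-D3(BJ)/def2-SVP in the gas phase. On the same geometries the second method gives a barrier of 88.9 kcal/mol in electronic energy above the minimum at the reactant end of the path at ωB97M-V/def2-TZVP//B3LYP-D3(BJ)/def2-SVP in the gas phase.

How far along does the new bond reach the middle of its change? By the calculated bond orders, C1-C2 is half changed at 46% of the stretch of the path in which the bonds change.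

Is there a resting place between the two ends? On this the calculation is plain: the path has a single stage.

What remains is the product end, where the three-membered ring of C1, C2 and the oxygen is to be looked at again, with the same gap and the same energy scale. There the calculation shows that 95% into the stretch of the path in which the bonds change, the electronic energy at B3LYP-D3(BJ)/def2-SVP in the gas phase stands at 77.9 kcal/mol above the minimum at the reactant end of the path; C1-C2 is 1.49 Å long (bond order 0.86).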